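The cyanomethyl member is drawn as `COC(=O)[N-:7][N+:1](C)=[CH2:3].N#CC[C:4]#[CH:9]>>COC(=O)[N:7]1[N:1](C)[CH2:3][C:4](CC#N)=[CH:9]1`, the 3-chlorophenyl member as `COC(=O)[N-:7][N+:1](C)=[CH2:3].Clc1cccc([C:4]#[CH:9])c1>>COC(=O)[N:7]1[N:1](C)[CH2:3][C:4](c2cccc(Cl)c2)=[CH:9]1`. The pair shown is made of two reactions of a single class: each time, from left to right as drawn, a 1,3-dipolar cycloaddition of an azomethine imine to an alkyne.

Only the group on C4 separates the two reactions: a cyanomethyl group in the cyanomethyl member, a 3-chlorophenyl group in the 3-chlorophenyl member. The left-hand side of each reaction holds two molecules. One, common to both members, is the azomethine imine: N1 carries a methyl group and a formal positive charge and is double-bonded to the methylene carbon C3, while its neighbour N7 carries a methoxycarbonyl group and a formal negative charge. The other is a terminal alkyne, with the triple bond C4-C9 and a hydrogen on C9. The right-hand side of each reaction is a single molecule without formal charges, built around a five-membered ring. That ring runs from N1 through C3, C4, C9 and N7 back to N1. Two bonds form: C3-C4 and N7-C9. C3-N1 drops to a single bond, and C4-C9 drops to a double bond. The varied group sits directly on C4, an atom whose bonds change: on the left-hand side at the inner alkyne carbon, on the right-hand side at the ring carbon joined to C3 and double-bonded to C9. In the cyanomethyl member it is attached through a methylene carbon, with the cyano group beyond that carbon. In the 3-chlorophenyl member it is attached through a carbon of the benzene ring, with the chlorine at the meta position of that ring.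

The four numbers rest on the structures optimised at B3LYP-D3(BJ)/def2-SVP, on which the harmonic frequencies are computed at the same level; neither the level nor the medium changes: each number is a reaction energy at B3LYP-D3(BJ)/def2-SVP in the gas phase; a reaction energy is, for both members, the difference between the separate, relaxed molecules of the two sides, left-hand side subtracted from right-hand side; a difference of 1.0 kcal/mol or less is too close to call; above that, the lower reaction energy is the more negative or less positive one; in the free energies the temperature is 298.15 K and each molecule is an ideal gas at 1 atm; both reactions join two molecules into one; the entropy lost with the free motion of two molecules enters only the free energy, with a plus sign. Taken in electronic energy, the reaction energy is -71.4 kcal/mol in the cyanomethyl member's case and -70.3 kcal/mol in the 3-chlorophenyl member's; the difference comes to 1.1 kcal/mol, and the lower value belongs to the cyanomethyl member. In free energy the cyanomethyl member shows a reaction energy of -53.8 kcal/mol, the 3-chlorophenyl member one of -52.3 kcal/mol; the cyanomethyl member's reaction energy is the lower of the two, by 1.5 kcal/mol. On paper, the 3-chlorophenyl member's reaction forwards and the cyanomethyl member's backwards add up to an exchange, whose energy is the 3-chlorophenyl member's reaction energy less the cyanomethyl member's. Between electronic energy and free energy the shifts in reaction energy are +17.6 kcal/mol for the cyanomethyl member, +18.0 kcal/mol for the 3-chlorophenyl member; the difference between the two changes by 0.4 kcal/mol, from +1.1 kcal/mol to +1.5 kcal/mol. The count for this class covers 263 pairs built from 257 reactions: the median shift of a reaction energy is 18.0 kcal/mol in size, the median change of a difference 0.5 kcal/mol; eight in ten differences change by 1.0 kcal/mol or less; a lower member is named in electronic energy in 197 pairs; in free energy that member stays lower in 194, gives way in none, and the call is too close in 3; the pairs counted for the class include this pair. Given a further pair from this class, the difference in free energy can be put equal to the one in electronic energy, a rule that is off by 1.0 kcal/mol or less eight times out of ten; of the 197 ranked pairs the ranking survives in 194; single reaction energies are shifted at least twice as much, 18.0 kcal/mol against 0.5 kcal/mol in the median; agreement between the two settings is counted; the accuracy of the harmonic treatment is a separate matter. This pair: a change of 0.4 kcal/mol in the difference, within the 1.0 kcal/mol that covers eight pairs in ten; the cyanomethyl member stays the lower member, in electronic energy and in free energy.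

How often such an estimate holds was counted on some computed cases of the class; for further cases it may hold less often.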